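`COC(=O)[c:8]1c(=O)o[cH:5][cH:3][cH:1]1.C=CC[CH:7]=[CH2:9]`

Bonds to make in this step, by label: C8-C9 and C5-C7, in `COC(=O)[c:8]1c(=O)o[cH:5][cH:3][cH:1]1.C=CC[CH:7]=[CH2:9]>>C=CC[C@@H:7]1[C@@H:5]2OC(=O)[C@@:8](C(=O)OC)([CH:1]=[CH:3]2)[CH2:9]1`. The step drawn here, read from left to right, is a Diels-Alder reaction of a 2-pyrone with an alkene.

No bond is cut outright here. C8-C1, C3-C5 and C7-C9 each drops to a single bond, and C1-C3 rises to a double bond.

The pyrone is `COC(=O)[c:8]1c(=O)o[cH:5][cH:3][cH:1]1`. Its six-membered ring runs C8, C1, C3, C5, the ring oxygen, the lactone carbonyl carbon and back to C8. As drawn, the double bonds C8-C1 and C3-C5 are joined through the single bond C1-C3, so C8 and C5 are the two ends of the diene. C8 carries the methyl ester group and is also bonded to the lactone carbonyl carbon, which puts two carbonyl groups on that one atom. C5 carries one hydrogen and is bonded to the ring oxygen. C1 and C3 carry one hydrogen each.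

The alkene is `C=CC[CH:7]=[CH2:9]`, a chain of five carbons with a double bond at each end. The reacting double bond is C7-C9. C9 is a bare methylene end, and C7 carries one hydrogen and the allyl group. The other double bond of the chain is untouched in this step.

The product is `C=CC[C@@H:7]1[C@@H:5]2OC(=O)[C@@:8](C(=O)OC)([CH:1]=[CH:3]2)[CH2:9]1`. Its new six-membered carbocycle runs through C8, C9, C7, C5, C3 and C1, and the lactone link of oxygen and carbonyl carbon bridges C5 and C8, giving a bicyclic lactone. C8 now has four carbon neighbours and no hydrogen, C5 bears the ring oxygen and C7, and C7 keeps its allyl group.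

Electronic energies in the gas phase, barriers from the separated molecules; both levels on geometries from B3LYP-D3(BJ)/def2-SVP. Between B3LYP-D3(BJ)/def2-SVP and B3LYP-D3(BJ)/def2-TZVP this step's barrier moves by +4.3 kcal/mol: from 15.4 kcal/mol to 19.7 kcal/mol. Among the 36 steps of its class computed alike the median move is +4.8 kcal/mol; between +3.5 kcal/mol and +6.1 kcal/mol lie eight of ten: this step lies inside that span. A next step of this class computed alike: its barrier at B3LYP-D3(BJ)/def2-SVP plus the class's median, give or take 1.3 kcal/mol, is what to expect at B3LYP-D3(BJ)/def2-TZVP: it held in eight of ten or more of these steps. This step's own sum, 20.2 kcal/mol, misses its barrier at B3LYP-D3(BJ)/def2-TZVP by 0.5 kcal/mol: within the allowance; without the median added the miss is 4.3 kcal/mol; this step is itself among the 36 steps counted.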